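Start at the reactant end of the path, with every bond still as drawn in the two starting molecules. On one side stands `C#Cc1ccc(F)cc1`, para-fluorophenylacetylene, and on the other `CBC`, dimethylborane. The step as a whole reads `Fc1ccc([C:1]#[CH:5])cc1.C[BH:6]C>>C[B:6](C)[C:1](c1ccc(F)cc1)=[CH2:5]`. The step drawn here, read from left to right, is a hydroboration of an alkyne by a free monomeric borane, boron and hydrogen adding to one side over four centres.

Take the alkyne first, since that is where the carbon framework changes. Its two reacting carbons are joined by a triple bond. C1 is the inner alkyne carbon, and it carries the aryl ring, a benzene ring with fluorine para to the alkyne. C5 is the outer alkyne carbon, at the end of the chain, and it carries one hydrogen of its own. The fluorine is on the ring, so neither reacting carbon bears it directly.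

Now the borane. B6 carries three groups: two methyl groups and the hydrogen H6. The two methyl groups are on boron at both ends of the step as drawn. Boron's one bond to hydrogen is the bond that this reagent offers to the alkyne.

Read across the arrow and the bookkeeping is short: two bonds form and one breaks. C1-B6 forms, so boron ends up on the carbon that holds the aryl ring. C5-H6 forms, so the hydrogen that came in with the borane ends up on the outer carbon. B6-H6 breaks, and boron gives up that hydrogen. C1-C5 is drawn as a triple bond on the left and as a double bond on the right.

The product is `[CH2:5]=[C:1]([B:6](C)C)c1ccc(F)cc1`, a vinylborane. In it C1 bears the aryl ring and the dimethylboryl group, and C5 is a methylene end holding the former H6 and its original hydrogen. The aryl ring and its fluorine appear unchanged on both sides of the arrow.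

A synthetic chemist reading this path wants to know two things: how far these bond changes have come at the saddle point, and where this step stands among others of its class.

Energies are electronic, at B3LYP-D3(BJ)/def2-SVP in the gas phase, counted from the complex of the two partners; how far a bond has come means the share made of its change in Wiberg bond order between the path's two ends. 8.2 kcal/mol is the barrier, -44.8 kcal/mol the reaction energy. At the saddle point C1-B6 measures 1.79 Å (bond order 0.52), C5-H6 measures 1.73 Å (bond order 0.16) and B6-H6 measures 1.26 Å (bond order 0.70). At the saddle point the three forming and breaking bonds have come 31% of their way on the mean; its class, 92 steps computed alike, has a median of 28%, with eight of ten from 21% to 34%: this step lies inside that span. These steps split at their median reaction energy, -48.9 kcal/mol: the more downhill half has its saddle points at a median of 26%, the other half at 29%: 3 points apart, the more downhill half the less far along, but step by step the tie is weak (a correlation of +0.27 between reaction energy and progress; under +0.50): in this class the two halves do not part clearly; this step is of the less downhill half. Its class beside two others computed alike, in the order of their median reaction energies; each gives that median and the median of how far the bonds have come at the saddle points: this step's own class, 92 steps: -48.9 kcal/mol, 28%; 2,211 steps of the kind a Claisen-type [3,3]-sigmatropic rearrangement of an allyl vinyl or allyl aryl ether, sulfide or amine: -16.3 kcal/mol, 44%; 46 steps of the kind a five-centre loss of nitrous acid from a nitroalkane: +17.8 kcal/mol, 61%. Eight of ten or more of the steps of this step's class keep within 7 points of its median; allow for as much on a next step of the class.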